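The bonds that have to break in `CC[C@:7]12[N:2]=[N:8][C@H:9]([N:4]=[N:10]1)[C:3](C)=[CH:11]2>>CC[c:7]1[n:2][n:8][cH:9][c:3](C)[cH:11]1.[N:4]#[N:10]` are C7-N10 and N4-C9. The step drawn here, read from left to right, is a retro-Diels-Alder loss of dinitrogen from the bicyclic adduct of an azine and an alkyne. Read from the labels, no pair of atoms that stands apart in the reactant is joined in the products. The reactant `CC[C@:7]12[CH:11]=[C:3](C)[C@H:9]([N:8]=[N:2]1)[N:4]=[N:10]2` is a bicyclic compound whose bridgehead carbons C7 and C9 are linked by three two-atom bridges: N2 and N8, N10 and N4, C11 and C3, each pair drawn with a double bond. C7 carries an ethyl group and C9 a hydrogen; C3 carries a methyl group and C11 a hydrogen. The product side holds two molecules. One is dinitrogen, `[N:4]#[N:10]`, built from N4 and N10, with N10-N4 drawn as a triple bond. The other, `CC[c:7]1[cH:11][c:3](C)[cH:9][n:8][n:2]1`, is a pyridazine, a six-membered ring with two adjacent nitrogens. Its ring runs through C7, N2, N8, C9, C3 and C11. The bonds C7-N2, C7-C11, C9-N8 and C9-C3, drawn single in the reactant, are ring bonds of the pyridazine, and so are N8-N2 and C11-C3, drawn double in the reactant. The comparison is of electronic energies in the gas phase; the two levels differ in how the energy is computed, not in the structures: the geometries are those of B3LYP-D3(BJ)/def2-SVP; a reaction energy is the difference between the separate, relaxed molecules of the two sides. This step's reaction energy reads -58.9 kcal/mol at B3LYP-D3(BJ)/def2-SVP and -63.5 kcal/mol at B3LYP-D3(BJ)/def2-TZVP, a shift of -4.6 kcal/mol. Over 54 counted steps of this class, the median shift is -4.2 kcal/mol, with eight of ten between -4.8 kcal/mol and -4.0 kcal/mol; among those counted, this step lies inside that span. With a further step of this class in hand, the reaction energy at B3LYP-D3(BJ)/def2-TZVP is estimated as the one at B3LYP-D3(BJ)/def2-SVP less 4.2 kcal/mol, usually to within 0.6 kcal/mol, as far as that span reaches from the median; it is the shift's spread that the margin measures: how near either level comes to the true value is another matter. On this step: -58.9 kcal/mol less 4.2 kcal/mol gives -63.1 kcal/mol, against -63.5 kcal/mol at B3LYP-D3(BJ)/def2-TZVP; the two values lie 0.4 kcal/mol apart, inside the margin; the rule aside, 4.6 kcal/mol separates the value at B3LYP-D3(BJ)/def2-SVP from the value at B3LYP-D3(BJ)/def2-TZVP.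

How often such an estimate holds was counted on some computed cases of the class; for further cases it may hold less often.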